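At the reactant end of the path stands `CC(C)O[C:4]1=[CH:2][C@H:3]2O[C@@H:8]1[CH:5]=[CH:7]2`, with every bond of the ring system in place. Two carbons, C3 and C8, are the bridgeheads. An oxygen atom links them directly, and two carbon bridges link them as well. One bridge consists of C2 and C4, joined by a double bond, with the isopropoxy group on C4. The other consists of C5 and C7, also joined by a double bond, and it carries only hydrogen. C2 is bonded to C3 and C4 to C8; on the other side, C7 is bonded to C3 and C5 to C8. The isopropoxy group stands on only one of the two bridges, so the two alkene units differ.

The step as drawn is `CC(C)O[C:4]1=[CH:2][C@H:3]2O[C@@H:8]1[CH:5]=[CH:7]2>>CC(C)O[c:4]1[cH:2][cH:3]o[cH:8]1.[CH:7]#[CH:5]`. As drawn, from left to right, this step is a retro-Diels-Alder loss of an alkyne from a 7-oxanorbornadiene to a furan.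

Reading the two sides against each other gives the bond changes. C3-C7 and C8-C5 break, and the unsubstituted bridge leaves as `[CH:7]#[CH:5]`. The drawing shows no new connection between atoms: the remaining changes lie in the order of bonds already present. C5-C7 becomes a triple bond. In the ring that stays behind, `CC(C)O[c:4]1[cH:2][cH:3]o[cH:8]1`, C3-C2 rises to a double bond, C4-C8 rises to a double bond, and C2-C4 drops to a single bond. The oxygen atom stays bonded to C3 and C8 and becomes the ring oxygen, with the isopropoxy group still on C4.

Several matters remain open at this point. Where along the path does the transition state lie? Do C3-C7 and C8-C5 change together, or does one go ahead of the other? And how high is the barrier? The drawing alone settles none of these.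

Following the path calls for two conventions. Energies are given in electronic energy at B3LYP-D3(BJ)/def2-SVP in the gas phase, unless something else is named, and a barrier is counted from the minimum at the reactant end of the path. For the bonds, bond orders are Wiberg bond orders in the IAO basis.

The atoms to watch are C3 and C8, each tied to the departing bridge by one of the bonds that break. 4% into the stretch of the path in which the bonds change, the electronic energy at B3LYP-D3(BJ)/def2-SVP in the gas phase stands at 7.2 kcal/mol above the minimum at the reactant end of the path; C3-C7 is 1.71 Å long (bond order 0.89), C8-C5 is 1.66 Å long (0.90).

Next in view are the same two bonds at the crest of the profile. 53% into that stretch the energy stands at 38.8 kcal/mol; C3-C7 is 2.21 Å long (bond order 0.37), C8-C5 is 2.15 Å long (0.39). The point at 53% of that stretch is not the path's end: its energy stands 24.9 kcal/mol above the minimum at the product end of the path. The step has a reaction energy in electronic energy between the minima at the two ends of the path at B3LYP-D3(BJ)/def2-SVP in the gas phase that comes to 13.9 kcal/mol.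

How high is the barrier? The calculation gives a 38.8 kcal/mol barrier in electronic energy above the minimum at the reactant end of the path at B3LYP-D3(BJ)/def2-SVP in the gas phase. Beside it stands a 44.0 kcal/mol barrier in electronic energy above the minimum at the reactant end of the path at ωB97M-V/def2-TZVP//B3LYP-D3(BJ)/def2-SVP in the gas phase.

Where, then, does the transition state lie? The transition state lies at 53% of the stretch of the path in which the bonds change. Judged by how far the bond changes have come, the transition state is late.

That leaves the sequence of the two breaking bonds. Along the path the bonds change in one stage. C3-C7 is half changed at 45% of the stretch of the path in which the bonds change, and C8-C5 is half changed at 46% of that stretch. At the transition state, C3-C7 and C8-C5 are about equally far along. Along the path C3-C7 and C8-C5 change together.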